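I have a chain with chlorine on one end and a phenyl ring on the other, and an alkyne carrying a thiophene ring: which ways can these two join, and how do I follow each way to its transition state?

Let us begin with the drawings. The first molecule is `Cl[C:6]#[N+:7][N-:8]c1ccccc1`. Chlorine sits on C6, C6 is triple-bonded to N7, N7 carries the positive charge, and N8 carries the negative charge and the phenyl ring. The second molecule is `c1csc([C:3]#[CH:9])c1`. C3 bears the thiophene ring, and C9, at the other end of the triple bond, bears a hydrogen. So the first molecule offers two ends, C6 and N8, and the second offers two ends, C3 and C9. Two new bonds must join these four atoms, and there are two ways to pair them.

One way is drawn as `Cl[C:6]#[N+:7][N-:8]c1ccccc1.c1csc([C:3]#[CH:9])c1>>Cl[c:6]1[n:7][n:8](-c2ccccc2)[cH:9][c:3]1-c1cccs1`. Here C6-C3 forms and N8-C9 forms. The substituted alkyne carbon joins the carbon of the chain, and this is the substituted carbon at carbon path. The other way is drawn as `Cl[C:6]#[N+:7][N-:8]c1ccccc1.c1csc([C:3]#[CH:9])c1>>Cl[c:6]1[n:7][n:8](-c2ccccc2)[c:3](-c2cccs2)[cH:9]1`. Here C6-C9 forms and N8-C3 forms. The substituted alkyne carbon joins the nitrogen, and this is the substituted carbon at nitrogen path. Each product holds a new ring of five atoms: C6, N7, N8 and the two alkyne carbons. In the first product the thiophene ring stands on the ring atom next to the one with chlorine. In the second it stands on the ring atom next to the one with the phenyl group.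

Three questions are open now. How far have the new bonds come at each transition state? What barrier does each path have? And what can be said about the two transition states side by side?

Take the bonds, and a word on the measure. The charges are IAO charges and the bond orders are of Wiberg's kind, in the IAO basis, at B3LYP-D3(BJ)/def2-SVP. Start with the pair C6-C3 and N8-C9: C6-C3 has made 15% of its change in bond order at the transition state of the substituted carbon at carbon path, and N8-C9 has made 15% of its change in bond order. Now the other pairing, C6-C9 and N8-C3: C6-C9 has made 15% of its change in bond order at the transition state of the substituted carbon at nitrogen path, and N8-C3 has made 7% of its change in bond order.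

Next come the barriers. What follows is electronic energy at ωB97M-V/def2-TZVP on geometries from B3LYP-D3(BJ)/def2-SVP in the gas phase, with each barrier counted from the separated molecules, wherever nothing else is named. Setting the paths side by side, going from the substituted carbon at carbon path to the substituted carbon at nitrogen path lowers the barrier in electronic energy above the separated molecules at ωB97M-V/def2-TZVP//B3LYP-D3(BJ)/def2-SVP in the gas phase by 2.7 kcal/mol, from 6.2 kcal/mol to 3.5 kcal/mol. On these barriers, the substituted carbon at nitrogen path is favoured over the substituted carbon at carbon path, of the paths computed.

What of the transition states themselves? The transition state is early in both paths. On how the two new bonds of the first pairing stand, C6-C3 and N8-C9 are about equally far along at the transition state of the substituted carbon at carbon path.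

Turn to the charges, beginning with the two atoms of the first molecule. The two paths are about the same in the charge on C6 and the charge on N8, all at the transition state. And the two alkyne carbons, C3 and C9? On the first pairing they carry -0.05 e on C3 at the transition state of the substituted carbon at carbon path and -0.19 e on C9. On the second pairing they carry -0.20 e on C9 at the transition state of the substituted carbon at nitrogen path and -0.03 e on C3.

Are the two products apart in energy? For the two ends of the reaction, the reaction energy in electronic energy between the separate, relaxed molecules of the two sides at ωB97M-V/def2-TZVP//B3LYP-D3(BJ)/def2-SVP in the gas phase on the substituted carbon at carbon path, -116.2 kcal/mol, and that on the substituted carbon at nitrogen path, -116.0 kcal/mol, are about the same.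

One comparison remains to set beside the gap: the barrier in electronic energy above the separated molecules at B3LYP-D3(BJ)/def2-SVP in the gas phase on the substituted carbon at nitrogen path, -2.3 kcal/mol, is lower than that on the substituted carbon at carbon path, 2.4 kcal/mol.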